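Which groups sit on the reacting atoms as drawn? The step runs `C[C:9](=[O:4])[C@H:1](c1ccccn1)[SiH:7](C)C>>C/[C:9]([O:4][SiH:7](C)C)=[CH:1]\c1ccccn1`. As drawn, from left to right, this step is a 1,3-shift of a silyl group from carbon to oxygen.

What does C1 carry in the reactant? It has four substituents: a hydrogen, a pyridine ring joined through the ring carbon next to its nitrogen, the dimethylsilyl group through Si7, and the acetyl group through C9. These four are all different, and C1 is drawn as a stereocentre. The molecule is a ketone: C9 bears a methyl group, C1 and a double bond to O4.

What does the silicon carry? Besides C1, Si7 bears one hydrogen and two methyl groups, and these three stay in place. O4 has C9 as its one partner. Si7 and O4 have no bond between them in the reactant, and the path between them runs through C1 and C9. The pyridine ring, with its nitrogen, has no bond that changes as drawn.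

Which bonds change? Four bonds among these four atoms do. The Si7-C1 bond breaks, and Si7-O4 forms as a new bond. C1-C9 rises to a double bond, and C9-O4 drops to a single bond.

What is new in the product? The product, `C/[C:9](=[CH:1]\c1ccccn1)[O:4][SiH:7](C)C`, is a silyl enol ether. C1 now bears its hydrogen and the pyridine ring beside the double bond to C9, and O4 links C9 to Si7.

Gas phase, electronic energies, barriers from the reactant at its lowest located minimum; the geometries come from B3LYP-D3(BJ)/def2-SVP.

Between M06-2X/def2-TZVP and ωB97M-V/def2-TZVP this step's barrier moves by -0.6 kcal/mol: from 25.7 kcal/mol to 25.1 kcal/mol.

Of its class 118 steps are computed alike: for them that move has a median of -0.6 kcal/mol, and eight of ten lie between -0.9 kcal/mol and -0.4 kcal/mol: this step lies inside that span.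

What to allow for on a next step of this class computed alike: 0.3 kcal/mol around the barrier at M06-2X/def2-TZVP with the class's median added, as in eight of ten or more of these steps.

For this step too the sum came within the allowance: 25.1 kcal/mol, 0.0 kcal/mol from its barrier at ωB97M-V/def2-TZVP; without the median added the miss is 0.6 kcal/mol; this step is itself among the 118 steps counted.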